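`C[N:6]1[CH:8]=[C:1](Cc2ccccc2)[C:2](=O)[C:9]1=[O:3]`

Start with what is drawn. You are looking at a five-membered ring with one nitrogen and two carbonyl groups side by side. N6 carries a methyl group and is bonded to C8 and C9. C1 carries a benzyl group and is bonded to C2 and C8. C9 holds the carbonyl oxygen O3 and is bonded to C2, which holds the other carbonyl oxygen. Here is the reaction: `C[N:6]1[CH:8]=[C:1](Cc2ccccc2)[C:2](=O)[C:9]1=[O:3]>>C/[N:6]=[CH:8]/[C:1](Cc1ccccc1)=[C:2]=O.[C-:9]#[O+:3]`.

The step drawn here, read from left to right, is a loss of carbon monoxide from a pyrrole-2,3-dione to an imidoylketene.

What has to change? Two bonds break, N6-C9 and C9-C2, and C9 leaves with O3. In the drawn product, N6-C8 rises to a double bond, C1-C8 drops to a single bond, and C2-C1 rises to a double bond.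

From the structures alone, how high should the climb be? The forecaster pictured both ring bonds breaking in a single asynchronous event. It argued that the nitrogen lone pair and the forming carbon-oxygen triple bond should compensate only in part. And the energy of the whole step? The forecaster judged carbon monoxide a very stable fragment and the dione destabilized. It reasoned that a ketene and an open-chain imine should be less stable than two ring carbonyls. The forecaster concluded that the step should be uphill.

Now fix the terms: what follows is electronic energy at ωB97M-V/def2-TZVP on geometries from B3LYP-D3(BJ)/def2-SVP in the gas phase wherever nothing else is named, with each barrier counted from the reactant at its lowest located minimum. For the saddle point, the calculation finds a barrier of 45.1 kcal/mol in electronic energy above the reactant at its lowest located minimum at ωB97M-V/def2-TZVP//B3LYP-D3(BJ)/def2-SVP in the gas phase. On the height of the climb, the blind forecast of 40.0 kcal/mol for the barrier in electronic energy above the reactant at its lowest located minimum at ωB97M-V/def2-TZVP//B3LYP-D3(BJ)/def2-SVP in the gas phase came out 5.1 kcal/mol too low.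

What happens when you change the kind of energy? Start with the vibrational zero point and you arrive at a barrier of 41.7 kcal/mol in electronic energy with zero-point energy above the reactant at its lowest located minimum at ωB97M-V/def2-TZVP//B3LYP-D3(BJ)/def2-SVP in the gas phase. Then comes a barrier of 42.5 kcal/mol in enthalpy above the reactant at its lowest located minimum at ωB97M-V/def2-TZVP//B3LYP-D3(BJ)/def2-SVP in the gas phase. The next entry is a barrier of 40.5 kcal/mol in free energy (harmonic, 1 atm) above the reactant at its lowest located minimum at ωB97M-V/def2-TZVP//B3LYP-D3(BJ)/def2-SVP in the gas phase. A separate treatment of the soft vibrations yields a barrier of 40.9 kcal/mol in free energy (low modes after Grimme, 1 atm) above the reactant at its lowest located minimum at ωB97M-V/def2-TZVP//B3LYP-D3(BJ)/def2-SVP in the gas phase. The standard state says at which pressure or concentration each species is counted, and for a dissolved species that reference is a fixed concentration. Switch to that reference and you read a barrier of 40.5 kcal/mol in free energy (harmonic, 1 M) above the reactant at its lowest located minimum at ωB97M-V/def2-TZVP//B3LYP-D3(BJ)/def2-SVP in the gas phase. The soft-vibration treatment there gives a barrier of 40.9 kcal/mol in free energy (low modes after Grimme, 1 M) above the reactant at its lowest located minimum at ωB97M-V/def2-TZVP//B3LYP-D3(BJ)/def2-SVP in the gas phase.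

What if you keep the geometries and vary the method? The barrier in electronic energy above the reactant at its lowest located minimum in the gas phase, always with the saddle point and the minima on both sides as optimised at B3LYP-D3(BJ)/def2-SVP, comes to 46.1 kcal/mol at B3LYP-D3(BJ)/def2-SVP, 43.5 kcal/mol at B3LYP/6-31G(d), 41.3 kcal/mol at B3LYP-D3(BJ)/def2-TZVP and 45.1 kcal/mol at ωB97M-V/def2-TZVP. How far does each of two entries move from the geometry's own method? Set against B3LYP-D3(BJ)/def2-SVP, B3LYP/6-31G(d)//B3LYP-D3(BJ)/def2-SVP lowers the barrier, counted from the reactant at its lowest located minimum, by 2.6 kcal/mol, both in electronic energy in the gas phase. Likewise, set against B3LYP-D3(BJ)/def2-SVP, B3LYP-D3(BJ)/def2-TZVP//B3LYP-D3(BJ)/def2-SVP lowers the barrier, counted from the reactant at its lowest located minimum, by 4.8 kcal/mol, both in electronic energy in the gas phase.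

Where does the step lead? The path shows a reaction energy of 37.0 kcal/mol in electronic energy between the minima at the two ends of the path at B3LYP-D3(BJ)/def2-SVP in the gas phase. It also shows a reaction energy of 28.9 kcal/mol in electronic energy between the minima at the two ends of the path at ωB97M-V/def2-TZVP//B3LYP-D3(BJ)/def2-SVP in the gas phase. The products give a reaction energy of 30.3 kcal/mol in electronic energy between the separate, relaxed molecules of the two sides at ωB97M-V/def2-TZVP//B3LYP-D3(BJ)/def2-SVP in the gas phase. The blind forecast of 14.0 kcal/mol for the reaction energy in electronic energy between the separate, relaxed molecules of the two sides at ωB97M-V/def2-TZVP//B3LYP-D3(BJ)/def2-SVP in the gas phase came out 16.3 kcal/mol too low.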